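What sits on the reacting atoms? In `c1(c(OC[CH:2]=[CH2:4])[c:8]cc(Cl)c1)Nc1c2[nH]cnc2ncn1>>c1[nH]c2c(Nc3cc(Cl)c[c:8]4[C@@H:2](COc34)[CH2:4])ncnc2n1` C8 is a ring carbon with an open valence, and its neighbour on one side bears the allyloxy oxygen. C2 is the inner carbon of the allyl double bond, with the terminal methylene C4 on one side and the methylene attached to the oxygen on the other. The chlorine and the purinyl amino group sit on the same benzene ring and on neither reacting atom. As drawn, the step is a five-membered ring closure by an aryl radical onto an allyl group. What has to change? The C2-C8 bond forms, and the C4-C2 bond falls to a single bond.

What could be said from the drawing alone? The forecaster reasoned that a localized in-plane orbital makes the aryl radical very reactive. It reasoned that the short tether brings the alkene close to the radical centre. The forecaster argued that freezing the rotations of the allyl chain should add to the barrier in free energy. It reasoned that an early transition state should leave the forming C2-C8 bond long. The ring constraint should make that bond somewhat shorter than in an intermolecular addition.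

Those are arguments, so what do the structures show? For the alkene, the reactant has C4-C2 at 1.32 Å at the path's reactant end. The transition state shows a C2-C8 separation of 2.31 Å in the transition structure, beside a C4-C2 separation of 1.34 Å at the transition state. The guess of 2.32 Å for C2-C8 is 0.01 Å longer than the calculated value. The product has C2-C8 at 1.52 Å in the path's last minimum, beside C4-C2 at 1.48 Å in the path's last minimum.

Now the energies: barriers start from the minimum at the start of the path, as gas-phase free energy (low modes after Grimme, 1 atm and 298 K). Energies and structures were produced by the neural network potential OrbMol v2. How high is the climb? The calculation yields a barrier of 2.6 kcal/mol. The blind forecast of 7.0 kcal/mol for the barrier lies 4.4 kcal/mol over the calculated value. And where does the step end? The two structures are separated by a reaction energy that comes to -33.2 kcal/mol from one end of the path to the other. The path was traced from a single initial conformer. The potential mimics ωB97M-V with def2-TZVPD.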